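Bonds to make and break, read off `COC(=O)[CH:3](C(=O)OC)[CH2:4][S@@:6](C)=[O:8]>>COC(=O)[C:3](C(=O)OC)=[CH2:4].C[S:6][OH:8]`: H3-O8 forms, while H3-C3 and C4-S6 break. As drawn, from left to right, this step is a sulfoxide syn elimination. The reactant `COC(=O)[CH:3]([CH2:4][S@@:6](C)=[O:8])C(=O)OC` is one open-chain molecule, a malonate diester substituted on its central carbon. C3 is that central carbon: it bears H3, two methyl ester groups and C4. C4 is a methylene carbon, bonded to C3 on one side and to S6 on the other. S6 is the sulfoxide sulfur, a stereocentre as drawn, and it carries a methyl group and O8, the sulfoxide oxygen, drawn double-bonded to it. The reacting atoms lie along one chain, H3, C3, C4, S6, O8, with the former H3 and O8 four bonds apart in the drawing. Two molecules come out. In `[CH2:4]=[C:3](C(=O)OC)C(=O)OC`, C3-C4 rises to a double bond, leaving C3 with its two ester groups and C4 a methylene end. The other product, `C[S:6][OH:8]`, is methanesulfenic acid: S6 now bears its methyl group and O8, joined by a single bond, and O8 bears the former H3. Barriers from the reactant at its lowest located minimum, in electronic energy, in the gas phase, on geometries optimised at B3LYP-D3(BJ)/def2-SVP. This step's barrier reads 11.8 kcal/mol at B3LYP-D3(BJ)/def2-SVP and 17.8 kcal/mol at ωB97M-V/def2-TZVP, a move by +6.0 kcal/mol. Computed alike, 121 steps of its class show a median move of +12.1 kcal/mol; eight of ten of those steps lie between +10.0 kcal/mol and +14.5 kcal/mol: this step lies under the lower end of that span. Take the barrier at B3LYP-D3(BJ)/def2-SVP of a next step computed alike and add the median of its class; the barrier at ωB97M-V/def2-TZVP should lie within 2.4 kcal/mol of that: of the steps counted, eight of ten or more bear that out. If nothing is added, this step's barrier at B3LYP-D3(BJ)/def2-SVP is 6.0 kcal/mol off the one at ωB97M-V/def2-TZVP; the class's median added gives a sum of 23.9 kcal/mol, 6.1 kcal/mol away: outside the allowance; on this step the median added makes the miss larger, not smaller. This step is itself among the 121 steps counted.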